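At the reactant end of the path every bond stands as drawn in `CCC(=O)[C:4]1=[CH:6][CH2:8][C:3](=[O:1])[C@H:9]1C`: a five-membered ring of C3, C8, C6, C4 and C9. The ring holds one carbon-carbon double bond, between C4 and C6, and one ketone carbon, C3, which carries O1. C8 is a methylene group. C9 bears a hydrogen and a methyl group, and C4 bears the propanoyl side chain, whose own carbonyl group stands outside the ring.

The reaction as drawn is `CCC(=O)[C:4]1=[CH:6][CH2:8][C:3](=[O:1])[C@H:9]1C>>CCC(=O)/[C:4]([CH:6]=[CH2:8])=[CH:9]/C.[C-:3]#[O+:1]`. As drawn, from left to right, this step is a cheletropic loss of carbon monoxide from a cyclic ketone to a diene.

Reading the two sides against each other gives the bookkeeping. On the left C3 is bonded to C8 and to C9, and on the right it is bonded to O1 alone, in carbon monoxide. So C8-C3 breaks and C9-C3 breaks in this step. The five-membered ring is gone from the right side, which leaves an open chain of C8, C6, C4 and C9. In that chain C6-C4 drops to a single bond, C8-C6 rises to a double bond and C4-C9 rises to a double bond; in the departing carbon monoxide C3-O1 rises to a triple bond. The propanoyl side chain and the methyl group on C9 stay where they are. Open at this stage are the sequence of the two breaks, the place of the transition state and the height of the climb.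

What follows is electronic energy at B3LYP-D3(BJ)/def2-SVP in the gas phase wherever nothing else is named, with each barrier counted from the minimum at the reactant end of the path. By bond order is meant the Wiberg bond order in the IAO basis.

Both bonds at C3 have to go, and that puts the sequence in front of us: do C8-C3 and C9-C3 break together, or one after the other? Along the path C9-C3 lags behind C8-C3. In figures, C8-C3 reaches half of its change at 38% of the stretch of the path in which the bonds change, and C9-C3 reaches half of its change at 65% of that stretch. Along the path the bonds change in one stage.

The atoms to watch on the climb are C3 and its two ring neighbours, C8 and C9. 24% into the stretch of the path in which the bonds change, the electronic energy at B3LYP-D3(BJ)/def2-SVP in the gas phase stands at 38.9 kcal/mol above the minimum at the reactant end of the path; C8-C3 is 2.02 Å long (bond order 0.65), C9-C3 is 1.56 Å long (0.91).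

Where does the transition state lie in that stretch? The transition state lies at 61% of the stretch of the path in which the bonds change.

How high does that saddle point stand? The calculation finds a 54.4 kcal/mol barrier in electronic energy above the minimum at the reactant end of the path at B3LYP-D3(BJ)/def2-SVP in the gas phase. Beside it stands a 57.2 kcal/mol barrier in electronic energy above the minimum at the reactant end of the path at ωB97M-V/def2-TZVP//B3LYP-D3(BJ)/def2-SVP in the gas phase.

How far have C8-C3 and C9-C3 come at the transition state? The two breaking bonds have made 60% of their change in bond order at the transition state, on average: by that measure (under 40% early, over 60% late) it is central; where it lies on the way, in per cent of the stretch, is another measure.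

Which of the two stands further back there? At the transition state, C9-C3 is less advanced than C8-C3.

The next point to read lies beyond the transition state, again at C8-C3 and C9-C3. 76% into the stretch of the path in which the bonds change, the electronic energy at B3LYP-D3(BJ)/def2-SVP in the gas phase stands at 50.4 kcal/mol above the minimum at the reactant end of the path; C8-C3 is 2.66 Å long (bond order 0.11), C9-C3 is 2.11 Å long (0.28). The point at 76% of that stretch is not the path's end: its energy stands 21.6 kcal/mol above the minimum at the product end of the path. The step as drawn comes with a reaction energy of 28.8 kcal/mol in electronic energy between the minima at the two ends of the path at B3LYP-D3(BJ)/def2-SVP in the gas phase.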